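Two bonds have to be made and two broken in `C1CC([NH2+:1][BH3-:2])C1.O=[C:4]=[O:9]>>C1CC([NH:1][BH2:2])C1.O=[CH:4][OH:9]`: H1-O9 and H2-C4 form, H1-N1 and B2-H2 break. Start with the left side. The amine-borane `[BH3-:2][NH2+:1]C1CCC1` carries a cyclobutyl group on N1, and the drawing puts a formal plus charge on N1 and a formal minus charge on B2. The cyclobutyl group is a ring of four carbons, and none of its bonds is among those that change. N1 holds two hydrogens, H1 among them; B2 holds three, H2 among them. The partner is carbon dioxide, `O=[C:4]=[O:9]`, with C4 between two oxygens, double-bonded to both, and O9 is one of these oxygens. So the two hydrogens go to different places: H2 leaves boron and lands on C4, while H1 leaves nitrogen and lands on O9. C4-O9 drops to a single bond, and the other oxygen keeps its double bond to C4. On the right side stands formic acid, `O=[CH:4][OH:9]`, with C4 now bearing the former H2 and O9 bearing the former H1. The nitrogen fragment ends as the aminoborane `[BH2:2][NH:1]C1CCC1`: the formal charges are gone, N1 keeps one hydrogen and the cyclobutyl group, B2 keeps two hydrogens, and N1 stays attached to B2 as drawn on both sides. This is one step with one saddle point, and N1, B2, C4 and O9 all take part in it. The question for a chemist planning this transfer is how high that saddle point stands.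

Each number in a solvent rests on single points at the gas-phase geometries, in electronic energy at B3LYP-D3(BJ)/def2-SVP, and is set against the gas phase; the barrier is counted from the complex of the two partners; up to 0.5 kcal/mol counts as about the same. Handing H1 and H2 over to carbon dioxide takes, in the calculation, a barrier of 22.5 kcal/mol in the gas phase. In acetonitrile the conductor-like model raises the barrier by 1.2 kcal/mol and SMD raises it by 2.2 kcal/mol. N1 and B2 are the two atoms that give up hydrogen, and C4 and O9 are the two that take it. In toluene the conductor-like model raises the barrier by 0.7 kcal/mol and SMD raises it by 0.5 kcal/mol: the second counts as about the same as in the gas phase. Acetonitrile and toluene leave the barrier about where the other does, 0.5 kcal/mol apart, both in the conductor-like model. The cyclobutyl group on N1 stands unchanged on both sides of the drawn reaction. The charges are IAO charges. The named atoms are N1 and B2 of the amine-borane, H1 on N1, H2 on B2, and C4 and O9 of carbon dioxide; at them H1-O9 and H2-C4 form, H1-N1 and B2-H2 break, and C4-O9 drops to a single bond. Signs aside, the named atoms bear 0.27 e less charge at the transition state than at the reactant end of the path. Take 100 steps computed alike whose named atoms bear over 0.10 e less charge, signs aside, at the transition state: acetonitrile in the conductor-like model lowers the barrier in 31 of them, leaves it about the same in 35 and raises it in 34; this step is among the 34 with the higher barrier; in SMD acetonitrile raises this step's barrier.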